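Notes to self, groups at the reacting atoms as drawn: `CC(=O)O[C:9](/[CH:2]=[CH:1]/CCC[CH:3]=[CH2:5])=[CH2:6]>>CC(=O)O[C:9]1=[CH:2][C@H:1]2CCC[C@@H:3]2[CH2:5][CH2:6]1`. The step drawn here, read from left to right, is an intramolecular Diels-Alder reaction.

Start at C9. It carries the acetoxy group through its oxygen, and it is an inner carbon of the four-carbon unit C6, C9, C2, C1. That unit is the diene: a double bond between C6 and C9, a single bond between C9 and C2, a double bond between C2 and C1. C6 is a bare methylene end. C2, the other inner carbon, bears one hydrogen. C1, the other end of the diene, bears one hydrogen and the tether. The tether is three methylene groups in a row, running from C1 to C3. C3 and C5 make up the second reacting unit, a terminal double bond: C3 carries one hydrogen and the other end of the tether, and C5 is a bare methylene end. So this is one molecule, with the diene and its partner joined through those three methylene groups alone. The acetoxy group stays attached to C9 on both sides of the arrow.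

Now the bonds. No bond breaks outright. C1-C3 forms, and a five-membered ring closes through C1, the three methylene carbons and C3. C6-C5 forms, and a six-membered ring closes through C1, C2, C9, C6, C5 and C3. C2-C9 rises to a double bond. C1-C2 drops to a single bond, C9-C6 drops to a single bond, and C3-C5 drops to a single bond.

New in the product: the five-membered and six-membered rings, fused at C1-C3, with C1 and C3 now stereocentres bearing one hydrogen each, and the acetoxy group on the one double bond of the six-membered ring.

Counted from the reactant at its lowest located minimum; in this class one molecule passes through the saddle point; all at B3LYP-D3(BJ)/def2-SVP in the gas phase, the geometries and harmonic frequencies too. Zero-point energy is what a molecule's vibrations keep at absolute zero; a barrier takes in its change from starting point to saddle point. This reaction's barrier: 21.7 kcal/mol in electronic energy, 22.6 kcal/mol with zero-point energy; the correction is +0.9 kcal/mol. Over 338 counted reactions of the class: a median of +0.8 kcal/mol, +0.4 kcal/mol to +1.1 kcal/mol for four in five. A margin of 0.4 kcal/mol around the electronic barrier plus 0.8 kcal/mol took in at least four in five of these reactions: keep it for a further reaction. This reaction's own sum, 22.5 kcal/mol, misses the computed 22.6 kcal/mol by 0.1 kcal/mol: inside the margin.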